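`COC(=O)[C@:5]12[C@@H](C)[C@H](SC)[C@H:7]([CH:8]=[CH:2]1)[O:9][C:1]2=O>>COC(=O)[C:5]1=[CH:2][CH:8]=[CH:7][C@@H](SC)[C@@H]1C.O=[C:1]=[O:9]`

`COC(=O)[C@@:5]12[C@H](C)[C@@H]([N+](=O)[O-])[C@@H:7]([CH:8]=[CH:2]1)[O:9][C:1]2=O>>COC(=O)[C:5]1=[CH:2][CH:8]=[CH:7][C@H]([N+](=O)[O-])[C@H]1C.O=[C:1]=[O:9]`

The two reactions drawn here belong to one class: read from left to right, each is a retro-Diels-Alder loss of carbon dioxide from the bicyclic adduct of a 2-pyrone and an alkene.

What stays the same in both: the bicyclic core. In the methylthio member and the nitro member alike, bridgeheads C5 and C7 are joined by three bridges. Bridge one is the double bond between C2 and C8, with C2 on C5 and C8 on C7. Bridge two is C1 and O9: C1 sits on C5 and carries a carbonyl oxygen, and O9 links C1 to C7. Bridge three is two saturated ring carbons, and the one on C5 carries a methyl group. C5 also carries the ester group.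

Same bond changes in both, so once only: two bonds break, C5-C1 and C7-O9. O9-C1 rises to a double bond. C5-C2 and C8-C7 each rise to a double bond, and C2-C8 drops to a single bond.

The one group that differs sits on the remaining saturated carbon, the one bonded to C7: a methylthio group in the methylthio member, a nitro group in the nitro member. That carbon is in neither breaking bond; it stands next to C7, one end of C7-O9.

Products: carbon dioxide, made of C1, O9 and the carbonyl oxygen, plus a six-membered carbon ring with two double bonds in sequence. That ring keeps the ester group, the methyl group and the varied group. The ester group ends up on C5, in the double bond C5-C2.

No lower barrier is named where the two lie within 1.0 kcal/mol; no structure is optimised anew for the other kind of energy: geometries and harmonic frequencies are those of B3LYP-D3(BJ)/def2-SVP; for either member a barrier is the height above the reactant at its lowest located minimum; the barriers are given at B3LYP-D3(BJ)/def2-SVP, in the gas phase, all of them; a free energy here means 298.15 K and an ideal gas at 1 atm for every molecule.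

In electronic energy the calculation gives 26.2 kcal/mol for the methylthio member and 29.6 kcal/mol for the nitro member; the methylthio member's is the lower by 3.4 kcal/mol.

The methylthio member's barrier stands at 23.9 kcal/mol and the nitro member's at 26.9 kcal/mol in free energy: the two lie 3.0 kcal/mol apart, and the methylthio member has the lower barrier.

The barriers move by -2.3 kcal/mol for the methylthio member and by -2.7 kcal/mol for the nitro member between electronic energy and free energy; the nitro member's barrier less the methylthio member's makes a gap of +3.4 kcal/mol before the change and of +3.0 kcal/mol after, a move of 0.4 kcal/mol.

Over 115 counted pairs, made of 117 reactions of this class, the sizes of the moves have these medians: 3.1 kcal/mol for a barrier, 0.2 kcal/mol for a gap; for eight of ten gaps the move is 0.3 kcal/mol or less; where the gap is called in electronic energy, in 26 pairs, the order holds in free energy in 21, turns in none and is too close to call in 5; this pair is one of those counted.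

Turning to a further pair of the class, the gap in electronic energy carries over to free energy as it is, within 0.3 kcal/mol in eight cases of ten; the barriers themselves move at least twice as far: 3.1 kcal/mol in the median against 0.2 kcal/mol; what is counted is what the change of the kind of energy does to a pair's gap, not the error of the harmonic treatment.

Worked on this pair: a move of 0.4 kcal/mol, beyond the allowance of 0.3 kcal/mol; the pair's order holds: the methylthio member has the lower barrier in electronic energy and in free energy.

How often such an estimate holds was counted on some computed cases of the class; for further cases it may hold less often.

The electronic barriers are better taken from ωB97M-V/def2-TZVP, which on the same geometries gives 33.9 kcal/mol for the methylthio member and 37.2 kcal/mol for the nitro member.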